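We put the two partners and their product on the board: `COC(=O)[c:8]1o[cH:6][cH:4][cH:5]1.c1coc(C[CH:7]=[O:9])c1>>COC(=O)[C@@:8]12O[C@@H:6]([CH:4]=[CH:5]1)[O:9][C@@H:7]2Cc1ccco1`. The ester group sits on C8, a furan carbon next to the ring oxygen. C6, on the other side of that oxygen, carries only hydrogen, and C5 and C4 complete the ring. In the second molecule C7 is an aldehyde carbon double-bonded to O9, and a methylene group links C7 to a second furan ring. Reading across the arrow, C8-C7 forms and C6-O9 forms. C7-O9 drops to a single bond, C5-C4 rises to a double bond, and C8-C5 and C4-C6 drop to single bonds. The first furan's oxygen now bridges C8 and C6. At the exo transition state the reacting atoms form a ring of six atoms.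

As drawn, from left to right, this step is a hetero-Diels-Alder reaction of a diene with a heterodienophile.

How high is the climb? The forecaster reasoned that the furan would have to surrender its ring stabilisation. It argued that the ester group on C8 would work against the reaction. It judged that the aldehyde would give a poor orbital match. One would expect a difficult step from these costs. The forecaster thought that two new single bonds would outweigh the lost carbon-oxygen double bond. It expected the lost ring stabilisation and the bridged skeleton to eat into that gain. The step should end below the separated molecules.

Now we need a number, and with it a convention: unless something else is named, barriers are counted from the separated molecules and given in electronic energy, in the gas phase, at ωB97M-V/def2-TZVP//B3LYP-D3(BJ)/def2-SVP. The calculation gives a barrier of 23.1 kcal/mol in electronic energy above the separated molecules at ωB97M-V/def2-TZVP//B3LYP-D3(BJ)/def2-SVP in the gas phase. The blind forecast of 30.0 kcal/mol for the barrier in electronic energy above the separated molecules at ωB97M-V/def2-TZVP//B3LYP-D3(BJ)/def2-SVP in the gas phase turned out 6.9 kcal/mol too high.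

This same saddle point has other barriers, so we walk through the kinds of energy. Zero-point energy comes in next, and we read a barrier of 24.9 kcal/mol in electronic energy with zero-point energy above the separated molecules at ωB97M-V/def2-TZVP//B3LYP-D3(BJ)/def2-SVP in the gas phase. Enthalpy brings a barrier of 24.0 kcal/mol in enthalpy above the separated molecules at ωB97M-V/def2-TZVP//B3LYP-D3(BJ)/def2-SVP in the gas phase.

The free energy of activation is the difference in Gibbs energy between the transition state and the reactants in their standard state, the quantity that enters the rate constant.

For this step the calculation has a barrier of 39.5 kcal/mol in free energy (harmonic, 1 atm) above the separated molecules at ωB97M-V/def2-TZVP//B3LYP-D3(BJ)/def2-SVP in the gas phase. The treatment of the low modes brings a barrier of 39.9 kcal/mol in free energy (low modes after Grimme, 1 atm) above the separated molecules at ωB97M-V/def2-TZVP//B3LYP-D3(BJ)/def2-SVP in the gas phase. The other standard state gives a barrier of 37.6 kcal/mol in free energy (harmonic, 1 M) above the separated molecules at ωB97M-V/def2-TZVP//B3LYP-D3(BJ)/def2-SVP in the gas phase. Its low-mode counterpart is a barrier of 38.0 kcal/mol in free energy (low modes after Grimme, 1 M) above the separated molecules at ωB97M-V/def2-TZVP//B3LYP-D3(BJ)/def2-SVP in the gas phase.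

Now we hold the structures still and vary the level of theory. On the geometries optimised at B3LYP-D3(BJ)/def2-SVP, the saddle point's and those of the minima on both sides, the barrier in electronic energy above the separated molecules in the gas phase comes to 22.8 kcal/mol at B3LYP-D3(BJ)/def2-SVP, 21.6 kcal/mol at B3LYP-D3(BJ)/6-31G(d), 20.7 kcal/mol at M06-2X/6-31G(d), 22.3 kcal/mol at PBE0-D3(BJ)/def2-TZVP and 23.1 kcal/mol at ωB97M-V/def2-TZVP. Take these one at a time: from B3LYP-D3(BJ)/def2-SVP to B3LYP-D3(BJ)/6-31G(d)//B3LYP-D3(BJ)/def2-SVP the barrier, counted from the separated molecules, falls by 1.2 kcal/mol; both barriers are in electronic energy in the gas phase. A second comparison: from B3LYP-D3(BJ)/def2-SVP to M06-2X/6-31G(d)//B3LYP-D3(BJ)/def2-SVP the barrier, counted from the separated molecules, falls by 2.1 kcal/mol; both barriers are in electronic energy in the gas phase. A third: from B3LYP-D3(BJ)/def2-SVP to PBE0-D3(BJ)/def2-TZVP//B3LYP-D3(BJ)/def2-SVP the barrier, counted from the separated molecules, moves by 0.5 kcal/mol: the two values count as about the same; both barriers are in electronic energy in the gas phase.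

The medium comes last. Going from the gas phase to a conductor-like polarizable continuum model of acetonitrile at B3LYP-D3(BJ)/def2-SVP, in electronic energy, raises the barrier, counted from the separated molecules, by 1.5 kcal/mol. Next, going from the gas phase to the SMD (solvation model based on density) continuum model of acetonitrile at B3LYP-D3(BJ)/def2-SVP, in electronic energy, raises the barrier, counted from the separated molecules, by 1.4 kcal/mol. A different medium follows: going from the gas phase to a conductor-like polarizable continuum model of toluene at B3LYP-D3(BJ)/def2-SVP, in electronic energy, moves the barrier, counted from the separated molecules, by 0.7 kcal/mol: the two values count as about the same. And finally, going from the gas phase to the SMD (solvation model based on density) continuum model of toluene at B3LYP-D3(BJ)/def2-SVP, in electronic energy, raises the barrier, counted from the separated molecules, by 1.3 kcal/mol.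

Where does the step lead? The path carries a 9.2 kcal/mol reaction energy in electronic energy between the minima at the two ends of the path at ωB97M-V/def2-TZVP//B3LYP-D3(BJ)/def2-SVP in the gas phase. It also carries a 17.2 kcal/mol reaction energy in electronic energy between the minima at the two ends of the path at B3LYP-D3(BJ)/def2-SVP in the gas phase. The separate molecules show a 0.4 kcal/mol reaction energy in electronic energy between the separate, relaxed molecules of the two sides at ωB97M-V/def2-TZVP//B3LYP-D3(BJ)/def2-SVP in the gas phase. The blind forecast of -4.0 kcal/mol for the reaction energy in electronic energy between the separate, relaxed molecules of the two sides at ωB97M-V/def2-TZVP//B3LYP-D3(BJ)/def2-SVP in the gas phase turned out 4.4 kcal/mol too low.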